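Same atoms, same bonds, same drawing on both sides of this step: `Cc1c[c:1]([O:5]C)[c:3](-[c:8]2[n:6](c(=O)c(c([n:2]2)C)N(CCC)CCC)[CH:4](C)C)[c:9]([CH3:7])c1`. No bond forms or breaks: this is a rotation around the bond linking two aromatic rings, through the flat form. The moving part is the single bond C3-C8, which links a pyrimidinone ring at C8, the carbon between N2 and N6, to a benzene ring at C3. The neural network potential OrbMol v2 supplied both geometries and energies. Picture the benzene ring as a paddle on C3-C8, with the pyrimidinone ring as the frame it swings against.

Now the neighbours. Next to the axis, N6 bears a branched alkyl carbon, N2 is bare, C9 bears a methyl group and C1 bears a methoxy group. Further out, the pyrimidinone ring has a carbonyl beside N6, then a carbon with a dipropylamino group, then a carbon with a methyl group leading round to N2. The benzene ring has another methyl group on the carbon opposite C3. Both propyl chains and that far methyl group sit on the outer rim, away from C3-C8.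

The drawing leaves plenty open. Which edge of the benzene ring goes past which nitrogen? How far does the twist about C3-C8 travel? How tight do the contacts get on each edge? Does the axis bond stretch, and does the angle at C3 bend as the rings pass? What does the passage cost, and do both ends sit level?

Take the shape first. At the saddle point C9 faces N2 and C1 faces N6. The twist about C3-C8 is about 75° at the start, 22° in the transition state and about 75° at the end. The dihedral angle C9-C3-C8-N6 is 153° in the transition structure.

Labels for the contacts: H7 belongs to the methyl group on C9, H4 to the isopropyl group on N6, and O5 is the methoxy oxygen on C1. Where C9 passes N2, H7···N2 closes to 2.39 Å at the transition state. On the edge where C1 faces N6, the closest contact at the saddle point is O5···H4 at 2.04 Å.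

Then the frame around the axis. At the start C3-C8 is 1.49 Å, at the saddle point 1.51 Å, at the end 1.49 Å. The angle C9-C3-C8 goes from 120° at the start to 117° at the saddle point and to 120° at the end.

The potential mimics ωB97M-V in def2-TZVPD. On to the energies along this same path.

Energies are gas-phase electronic energy, measured from the first minimum. The passage runs through a saddle point 30.3 kcal/mol above the start. The barrier belongs to a single initial conformer. End minus start comes to 0.0 kcal/mol, and the two count as level. Only this passage was computed, not the one that brings C9 past N6.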